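`C[C:4]1=[C:2](C(F)(F)F)[CH2:3][O:6][C:1](=O)[CH2:5]1`

Start with what sits where: a methyl group on C4 and a trifluoromethyl group on C2, the two carbons of the ring's double bond. C3 is a methylene between C2 and the ring oxygen O6, and C5 is a methylene between C4 and the carbonyl carbon C1. The ring is six-membered and holds an ester group. The step as drawn is `C[C:4]1=[C:2](C(F)(F)F)[CH2:3][O:6][C:1](=O)[CH2:5]1>>C[C:4]([C:2](C(F)(F)F)=[CH2:3])=[CH2:5].O=[C:1]=[O:6]`. The step drawn here, read from left to right, is a retro-hetero-Diels-Alder loss of carbon dioxide from a 3,6-dihydro-2-pyranone to a diene.

What has to change? C5-C1 breaks and C3-O6 breaks. C5-C4 rises to a double bond, C2-C3 rises to a double bond, C4-C2 drops to a single bond, and O6-C1 rises to a double bond.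

How high should the climb be? The forecaster reasoned that two sigma bonds would have to be largely broken before the new pi bonds were fully formed. The forecaster thought that the methyl and trifluoromethyl groups would take no direct part, and that they would lower the barrier only a little. The forecaster argued that the trifluoromethyl group would discourage positive character at C2 as C3-O6 stretched, but mistook the site: any such charge would build at C3 and C4, the ends of the allyl unit. On the forecaster's argument, the trifluoromethyl group should keep the barrier from dropping much.

And the energy of the whole step? The forecaster reasoned that two sigma bonds would be exchanged for a carbon-carbon pi bond and the strong second pi bond of carbon dioxide. It expected the substituted diene to cost a little conjugation. The forecaster concluded that the step would be downhill in electronic energy.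

Now to the calculation. Barriers are counted from the reactant at its lowest located minimum; unless something else is named they are given in electronic energy, in the gas phase, at ωB97M-V/def2-TZVP//B3LYP-D3(BJ)/def2-SVP. So how high is the saddle point? The calculation gives a barrier of 44.1 kcal/mol in electronic energy above the reactant at its lowest located minimum at ωB97M-V/def2-TZVP//B3LYP-D3(BJ)/def2-SVP in the gas phase. The blind forecast of 40.0 kcal/mol for the barrier in electronic energy above the reactant at its lowest located minimum at ωB97M-V/def2-TZVP//B3LYP-D3(BJ)/def2-SVP in the gas phase was 4.1 kcal/mol too low.

You can quote that same saddle point in several ways. Take zero-point energy next. Now you have a barrier of 41.7 kcal/mol in electronic energy with zero-point energy above the reactant at its lowest located minimum at ωB97M-V/def2-TZVP//B3LYP-D3(BJ)/def2-SVP in the gas phase. Next in line comes a barrier of 41.7 kcal/mol in enthalpy above the reactant at its lowest located minimum at ωB97M-V/def2-TZVP//B3LYP-D3(BJ)/def2-SVP in the gas phase. Free energy is next, in its harmonic form. For this the calculation arrives at a barrier of 41.8 kcal/mol in free energy (harmonic, 1 atm) above the reactant at its lowest located minimum at ωB97M-V/def2-TZVP//B3LYP-D3(BJ)/def2-SVP in the gas phase. Read as a shift, going from electronic energy to free energy (harmonic, 1 atm) at B3LYP-D3(BJ)/def2-SVP in the gas phase lowers the barrier, counted from the reactant at its lowest located minimum, by 2.3 kcal/mol.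

What about the soft vibrations? The treatment of low modes after Grimme gives each vibration an entropy between that of a harmonic oscillator and that of a free rotor, closer to the rotor the softer the vibration, while zero-point energy and enthalpy stay harmonic. With that treatment you get a barrier of 41.7 kcal/mol in free energy (low modes after Grimme, 1 atm) above the reactant at its lowest located minimum at ωB97M-V/def2-TZVP//B3LYP-D3(BJ)/def2-SVP in the gas phase. The standard state is the last item. You then have a barrier of 41.8 kcal/mol in free energy (harmonic, 1 M) above the reactant at its lowest located minimum at ωB97M-V/def2-TZVP//B3LYP-D3(BJ)/def2-SVP in the gas phase, beside a barrier of 41.7 kcal/mol in free energy (low modes after Grimme, 1 M) above the reactant at its lowest located minimum at ωB97M-V/def2-TZVP//B3LYP-D3(BJ)/def2-SVP in the gas phase.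

Where does the count begin? So far every count has begun at the reactant at its lowest located minimum. The path has a starting point of its own, the minimum at its reactant end. From that point you have a barrier of 44.2 kcal/mol in electronic energy above the minimum at the reactant end of the path at ωB97M-V/def2-TZVP//B3LYP-D3(BJ)/def2-SVP in the gas phase.

Where does the step lead? The path ends with a reaction energy in electronic energy between the minima at the two ends of the path at ωB97M-V/def2-TZVP//B3LYP-D3(BJ)/def2-SVP in the gas phase that comes to -0.2 kcal/mol. Alongside it stands a reaction energy in electronic energy between the minima at the two ends of the path at B3LYP-D3(BJ)/def2-SVP in the gas phase that comes to -0.2 kcal/mol. The final figure is a reaction energy in electronic energy between the separate, relaxed molecules of the two sides at ωB97M-V/def2-TZVP//B3LYP-D3(BJ)/def2-SVP in the gas phase that comes to 1.8 kcal/mol. The blind forecast of -8.0 kcal/mol for the reaction energy in electronic energy between the separate, relaxed molecules of the two sides at ωB97M-V/def2-TZVP//B3LYP-D3(BJ)/def2-SVP in the gas phase was 9.8 kcal/mol too low.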